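In `C=[C-:9][N@H+:4](N)[CH:3]=C>>C=[C:9]([CH:3]=C)[NH:4]N`, C9-C3 forms and N4-C3 breaks. Sorted by what happens to the bonds, this step stands with steps that start from one molecule, from a public data set, recomputed alike, in which likewise a carbon-carbon bond forms and a carbon-nitrogen bond breaks. The sorting looks at the changing bonds and at which of them share an atom, at nothing beyond in the molecule; the members hold up to 10 non-hydrogen atoms. The reactant, `C=[C-:9][N@H+:4](N)[CH:3]=C`, is an open-chain molecule with two neighbouring formal charges: N4 carries the positive one and C9 the negative one. N4 has four substituents, namely one hydrogen, an amino group, C3 and C9, and the drawing gives this centre a defined configuration. C9 carries no hydrogen, and its other partner is a terminal methylene joined by a double bond. C3 bears one hydrogen and is joined by a double bond to a second terminal methylene, and this unit is the vinyl group on N4. In the reactant, C3 and C9 are linked only through N4. The vinyl group passes from N4 to C9, and at the saddle point C3, N4 and C9 form a ring of three atoms. The product, `C=[CH:3][C:9](=C)[NH:4]N`, is neutral: the new C9-C3 bond links the two alkene units into a diene, C9 bears the methylene, the vinyl group and N4, and N4 bears one hydrogen, the amino group and C9 as an uncharged nitrogen. Both barriers are electronic energies in the gas phase, counted from the minimum at the reactant end of the path, on geometries from B3LYP-D3(BJ)/def2-SVP. +2.4 kcal/mol: by so much this step's barrier moves from M06-2X/def2-TZVP, 16.8 kcal/mol, to ωB97M-V/def2-TZVP, 19.2 kcal/mol. In its class, 155 steps computed alike, the same change comes to -0.4 kcal/mol in the median and to between -1.3 kcal/mol and +1.2 kcal/mol in eight of ten: this step lies over the upper end of that span. The class's median move is small, -0.4 kcal/mol, so it is the allowance that counts; for a next step computed alike expect the barrier at ωB97M-V/def2-TZVP within 1.6 kcal/mol of its barrier at M06-2X/def2-TZVP plus the class's median: eight of ten or more of the counted steps lay inside. Taken as it is, this step's barrier at M06-2X/def2-TZVP misses the one at ωB97M-V/def2-TZVP by 2.4 kcal/mol; the sum with the median, 16.4 kcal/mol, is 2.8 kcal/mol off, outside the allowance; here the barrier at M06-2X/def2-TZVP taken as it is lies nearer than the sum. This step is one of the 155 steps counted.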